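`C[C:3](=O)[C@@H:4](C)/[C:8](N)=[CH:1]/O`

The ring of atoms in which the bonds change at the saddle point has four members, C1, C8, C3 and C4, and the reaction is drawn as `C[C:3](=O)[C@@H:4](C)/[C:8](N)=[CH:1]/O>>C[C:3](=O)[C@:8]1(N)[C@@H:1](O)[C@@H:4]1C`. This step is classed by the bonds that change in it: two carbon-carbon bonds form, a carbon-carbon bond breaks and a carbon-carbon double bond becomes a single bond; the other members are steps that start from one molecule, taken from a public data set and computed anew, that share this pattern. The sorting looks at the changing bonds and at which of them share an atom, at nothing beyond in the molecule; the members hold up to 10 non-hydrogen atoms.

What is the starting molecule? It is an open carbon chain that holds a ketone and a carbon-carbon double bond. C3 is the ketone carbon: it carries a doubly bonded oxygen and a methyl group, and it is joined to C4. C4 carries a hydrogen and a methyl group and links C3 to C8. C8 bears an amino group and is doubly bonded to C1, and C1 bears a hydroxyl group and a hydrogen. The drawing fixes the configuration at C4 and the arrangement across the double bond.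

Which bonds change between these atoms? C4-C3 breaks and C3-C8 forms, and the ketone carbon is then bonded to C8 in place of C4. C4-C1 forms as a new bond, and C8-C1 drops to a single bond.

What is new in the product? It holds a ring of three carbons, C1, C4 and C8, all drawn as stereocentres. C8 now bears the amino group and the ketone carbon C3, C1 the hydroxyl group and a hydrogen, and C4 the methyl group and a hydrogen.

One level throughout, B3LYP-D3(BJ)/def2-SVP, gas phase, geometries and harmonic frequencies included; in this class one molecule passes through the saddle point; each barrier is taken from the minimum at the reactant end of the path. The zero-point energy is the vibrational energy left at absolute zero; the saddle point's share less the starting point's is added to the electronic barrier. In electronic energy the barrier is 67.5 kcal/mol, with zero-point energy 65.5 kcal/mol: this step's correction comes to -2.0 kcal/mol. -2.0 kcal/mol is the median correction over 257 of the class's steps, and -3.1 kcal/mol to -1.3 kcal/mol holds four in five of them; the step told here lies inside that range. On a further step of the class take 2.0 kcal/mol off the electronic barrier and keep a margin of 1.1 kcal/mol: that held in at least four of five counted steps. For this step the median correction gives 65.5 kcal/mol, the computed barrier 65.5 kcal/mol: a gap of 0.0 kcal/mol, inside the margin.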